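Read from left to right, `O=[N+]([O-])c1cccc([N:8]=[N+:7]=[N-:6])c1.O=C1NC(=O)[CH:4]=[CH:3]1>>O=C1NC(=O)[C@H:4]2[N:6]=[N:7][N:8](c3cccc([N+](=O)[O-])c3)[C@@H:3]12` sets an aryl azide beside a five-membered cyclic imide. In the imide, C3 and C4 are joined by a double bond, and each of them carries one hydrogen and stands next to a carbonyl group of the ring. As drawn, C3 and C4 carry the same groups. The ends of the azide chain differ: N8 bears the benzene ring, which has a nitro group meta to N8, while N6 is the terminal atom and bears no substituent. N7 stands between them.

As drawn, from left to right, this step is a 1,3-dipolar cycloaddition of an azide to an alkene.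

Two bonds form, N8-C3 and N6-C4. C3-C4 drops to a single bond, and N8-N7 drops to a single bond. In the product C3 carries N8 and C4 carries N6, and each carbon keeps its hydrogen and its carbonyl neighbour. The new five-membered ring holds C3, C4, N6, N7 and N8, shares C3 and C4 with the imide ring, and has a double bond drawn between N6 and N7.

The saddle point of this step and the minima on both sides were optimised at B3LYP-D3(BJ)/def2-SVP. Every other level named here is a single point on those geometries. How high is the barrier on this one set of structures, and how far does the number differ from level to level? What reaction energy does each level assign to the step? What follows is electronic energy at B3LYP-D3(BJ)/def2-SVP in the gas phase, with each barrier counted from the separated molecules, wherever nothing else is named.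

The other levels are taken in the order of their names: two that share one basis set, then three with other functionals and basis sets. On the shared basis set, from B3LYP-D3(BJ)/def2-SVP to B3LYP/6-31G(d)//B3LYP-D3(BJ)/def2-SVP the barrier, counted from the separated molecules, rises by 6.8 kcal/mol (this shift includes the effect of dropping the dispersion correction); both barriers are in electronic energy in the gas phase. Staying on that basis set, from B3LYP-D3(BJ)/def2-SVP to B3LYP-D3(BJ)/6-31G(d)//B3LYP-D3(BJ)/def2-SVP the barrier, counted from the separated molecules, moves by 0.9 kcal/mol: the two values count as about the same; both barriers are in electronic energy in the gas phase. Turning to the next name, from B3LYP-D3(BJ)/def2-SVP to M06-2X/def2-TZVP//B3LYP-D3(BJ)/def2-SVP the barrier, counted from the separated molecules, rises by 9.4 kcal/mol; both barriers are in electronic energy in the gas phase. On the same basis set as that level, from B3LYP-D3(BJ)/def2-SVP to ωB97M-V/def2-TZVP//B3LYP-D3(BJ)/def2-SVP the barrier, counted from the separated molecules, rises by 6.8 kcal/mol; both barriers are in electronic energy in the gas phase. Closing the row, from B3LYP-D3(BJ)/def2-SVP to ωB97X-D/6-311+G(d,p)//B3LYP-D3(BJ)/def2-SVP the barrier, counted from the separated molecules, rises by 6.0 kcal/mol; both barriers are in electronic energy in the gas phase.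

What, then, are the barriers themselves? In the same order, level after level on the same structures (the saddle point and the minima on both sides, from B3LYP-D3(BJ)/def2-SVP), the barrier in electronic energy above the separated molecules in the gas phase reads 9.4 kcal/mol at B3LYP-D3(BJ)/def2-SVP, 16.2 kcal/mol at B3LYP/6-31G(d), 8.5 kcal/mol at B3LYP-D3(BJ)/6-31G(d), 18.8 kcal/mol at M06-2X/def2-TZVP, 16.2 kcal/mol at ωB97M-V/def2-TZVP and 15.4 kcal/mol at ωB97X-D/6-311+G(d,p).

The remaining question concerns the two ends of the step, the separated azide and imide on the left and the product on the right. The calculation assigns the step a -27.2 kcal/mol reaction energy in electronic energy between the separate, relaxed molecules of the two sides at B3LYP-D3(BJ)/def2-SVP in the gas phase. The two levels on the shared basis set come to a -20.4 kcal/mol reaction energy in electronic energy between the separate, relaxed molecules of the two sides at B3LYP/6-31G(d)//B3LYP-D3(BJ)/def2-SVP in the gas phase and a -28.3 kcal/mol reaction energy in electronic energy between the separate, relaxed molecules of the two sides at B3LYP-D3(BJ)/6-31G(d)//B3LYP-D3(BJ)/def2-SVP in the gas phase. Next in the row stands a -24.9 kcal/mol reaction energy in electronic energy between the separate, relaxed molecules of the two sides at M06-2X/def2-TZVP//B3LYP-D3(BJ)/def2-SVP in the gas phase. The same basis set with the following name carries a -28.5 kcal/mol reaction energy in electronic energy between the separate, relaxed molecules of the two sides at ωB97M-V/def2-TZVP//B3LYP-D3(BJ)/def2-SVP in the gas phase. The row closes with a -29.1 kcal/mol reaction energy in electronic energy between the separate, relaxed molecules of the two sides at ωB97X-D/6-311+G(d,p)//B3LYP-D3(BJ)/def2-SVP in the gas phase.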